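Exam question: which number is meant by the barrier of this step, given that one saddle point can be quoted as several correct values?

In `CC(=O)OC[C:1](=[O:2])[Si:5](C)(C)C>>CC(=O)OC[C:1][O:2][Si:5](C)(C)C`, C1 on the left carries the carbonyl oxygen O2, the silicon Si5 with its three methyl groups, and a methylene group that leads through an oxygen to an acetyl group. On the right, Si5 sits on O2, and C1 has two neighbours, O2 and the methylene group, with no hydrogen drawn on it. The ester group stands unchanged on both sides of the arrow. Reading across, Si5-O2 forms, Si5-C1 breaks, and C1-O2 drops to a single bond.

As drawn, from left to right, this step is a 1,2-shift of silicon from carbon to oxygen in an acylsilane.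

How high is the saddle point above the reactant? How does that height move from one kind of energy to the next? From which minimum does the count start? And where does the step end?

Unless something else is named, an energy here is an electronic energy at ωB97M-V/def2-TZVP on geometries from B3LYP-D3(BJ)/def2-SVP in the gas phase, and a barrier is counted from the reactant at its lowest located minimum. The bare electronic energy is the natural place to begin, and here the step has a barrier in electronic energy above the reactant at its lowest located minimum at ωB97M-V/def2-TZVP//B3LYP-D3(BJ)/def2-SVP in the gas phase that comes to 30.4 kcal/mol. Next on the ladder comes a barrier in electronic energy with zero-point energy above the reactant at its lowest located minimum at ωB97M-V/def2-TZVP//B3LYP-D3(BJ)/def2-SVP in the gas phase that comes to 29.3 kcal/mol. The thermal terms then give a barrier in enthalpy above the reactant at its lowest located minimum at ωB97M-V/def2-TZVP//B3LYP-D3(BJ)/def2-SVP in the gas phase that comes to 28.9 kcal/mol.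

The free energy of activation is the difference in Gibbs energy between the saddle point and the starting minimum at a given temperature and standard state, the quantity that enters the rate constant. With every vibration treated alike, the step has a barrier in free energy (harmonic, 1 atm) above the reactant at its lowest located minimum at ωB97M-V/def2-TZVP//B3LYP-D3(BJ)/def2-SVP in the gas phase that comes to 30.0 kcal/mol. At the level of the geometries, going from electronic energy to free energy (harmonic, 1 atm) at B3LYP-D3(BJ)/def2-SVP in the gas phase moves the barrier, counted from the reactant at its lowest located minimum, by 0.4 kcal/mol, which counts as about the same. A separate treatment of the low vibrational modes gives a barrier in free energy (low modes after Grimme, 1 atm) above the reactant at its lowest located minimum at ωB97M-V/def2-TZVP//B3LYP-D3(BJ)/def2-SVP in the gas phase that comes to 29.8 kcal/mol. The standard state is the last term to change, and the harmonic treatment then gives a barrier in free energy (harmonic, 1 M) above the reactant at its lowest located minimum at ωB97M-V/def2-TZVP//B3LYP-D3(BJ)/def2-SVP in the gas phase that comes to 30.0 kcal/mol. The low-mode treatment gives a barrier in free energy (low modes after Grimme, 1 M) above the reactant at its lowest located minimum at ωB97M-V/def2-TZVP//B3LYP-D3(BJ)/def2-SVP in the gas phase that comes to 29.8 kcal/mol.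

From where is the barrier counted? The reactant is one molecule, so no complex of two partners enters the count. The minimum at the reactant end of the path is a starting point of its own. That start gives a barrier in electronic energy above the minimum at the reactant end of the path at ωB97M-V/def2-TZVP//B3LYP-D3(BJ)/def2-SVP in the gas phase that comes to 30.4 kcal/mol.

Where does the step lead? The path shows a reaction energy of 29.7 kcal/mol in electronic energy between the minima at the two ends of the path at B3LYP-D3(BJ)/def2-SVP in the gas phase. The calculation finds a reaction energy of 22.8 kcal/mol in electronic energy between the minima at the two ends of the path at ωB97M-V/def2-TZVP//B3LYP-D3(BJ)/def2-SVP in the gas phase.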